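A: Start with the reactant, `[H]/[N:9]=[C:4](N)/[N:3]=[C:1](/C)[CH2:2]C`. C1 is an imine carbon. It carries a methyl group, the ethyl group that begins at C2, and a double bond to N3. N3 is singly bonded to C4, and C4 holds an amino group and a double bond to N9, which bears one hydrogen.

B: And the product?

A: `C[C-:1]=[N+:3]=[C:4](N)[NH:9][CH2:2]C`. The ethyl group now sits on N9. C1 keeps its methyl group and is drawn with a negative formal charge, N3 with a positive one, with double bonds on both sides of N3.

B: Then C2 is the atom that moves. Name the bonds.

A: C2-C1 breaks and C2-N9 forms. As drawn, C4-N9 drops to a single bond and C4-N3 rises to a double bond. The whole change is `[H]/[N:9]=[C:4](N)/[N:3]=[C:1](/C)[CH2:2]C>>C[C-:1]=[N+:3]=[C:4](N)[NH:9][CH2:2]C`.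

B: The chain from C2 runs through C1, N3 and C4 to N9, so the ethyl carbon leaves one end of that chain and arrives at the other. My questions: how high is the barrier, where on the path does the transition state lie, and where does C2 stand between its two partners on either side of the top?

A: Two conventions are needed for that. For the bonds, by bond order is meant the Wiberg bond order in the IAO basis. For the energies, what follows is electronic energy at B3LYP-D3(BJ)/def2-SVP in the gas phase wherever nothing else is named, with each barrier counted from the minimum at the reactant end of the path.

B: Is there any stop on the way?

A: On that, the path runs in one stage.

B: Then take a point on the reactant side of the top and look at C2, at its distance to C1 and to N9.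

A: 49% into the stretch of the path in which the bonds change, the electronic energy at B3LYP-D3(BJ)/def2-SVP in the gas phase stands at 87.9 kcal/mol above the minimum at the reactant end of the path; C2-N9 is 2.15 Å long (bond order 0.26), C2-C1 is 2.32 Å long (0.56).

B: Where is the saddle point itself?

A: In the computed path, the transition state lies at 61% of the stretch of the path in which the bonds change, and judged by how far the bond changes have come, the transition state is central.

B: Now the product side. Same two distances, same two bond orders.

A: 73% into the stretch of the path in which the bonds change, the electronic energy at B3LYP-D3(BJ)/def2-SVP in the gas phase stands at 87.6 kcal/mol above the minimum at the reactant end of the path; C2-N9 is 1.85 Å long (bond order 0.69), C2-C1 is 2.47 Å long (0.21).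

B: When does each bond pass the midpoint of its own change?

A: For the bond to the carbon, C2-C1 reaches half of its change at 54% of the stretch of the path in which the bonds change. For the bond to the nitrogen, C2-N9 reaches half of its change at 64% of that stretch.

B: That leaves the height of the top.

A: The path's own summit gives a barrier in electronic energy above the minimum at the reactant end of the path at B3LYP-D3(BJ)/def2-SVP in the gas phase that comes to 91.6 kcal/mol.

B: And with the second functional on the same geometries?

A: The single-point energies yield a barrier in electronic energy above the minimum at the reactant end of the path at ωB97M-V/def2-TZVP//B3LYP-D3(BJ)/def2-SVP in the gas phase that comes to 97.2 kcal/mol.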